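Of the bonds to be made and broken in `COC(OC)[C@@H]1C[C@H:2]2[N:3]=[N:9][C@:4]1(C)[N:5]=[N:6]2>>COC(OC)[C@@H]1C[CH:2]=[N:3][N:9]=[C:4]1C.[N:6]#[N:5]`, C4-N5 and N6-C2 break, and N5 and N6 leave as dinitrogen, in which N5-N6 rises to a triple bond. In the reactant, C2 and C4 are joined by three links of two atoms each. One link runs through N3 and N9, which share a double bond; a second runs through N5 and N6, which share a double bond as well; the third runs through a methylene carbon and a methine carbon. C2 carries a hydrogen and stands next to the methylene carbon. C4 carries a methyl group and stands next to the methine carbon, which bears a dimethoxymethyl group, a carbon with two methoxy groups and a hydrogen. In the remaining ring, C2-N3 rises to a double bond, and C2 now bears the hydrogen, the methylene carbon and N3 alone. C4-N9 rises to a double bond, and C4 now bears the methyl group, the methine carbon and N9 alone. N3-N9 drops to a single bond. The new ring holds six atoms, four carbons and two neighbouring nitrogens, and it carries two double bonds. Of this reaction's class 49 reactions are computed by us and summarised on a card (the numbers of one class's reactions, counted together); each is, as drawn, a retro-Diels-Alder loss of dinitrogen from the bridged adduct of an azine and an alkene or allene; all of them start from the adduct of 3-methyl-1,2,4,5-tetrazine, pyridazine or a 1,2,4-triazine, and a monosubstituted alkene, an (E)-1,2-disubstituted alkene, a 1,1-disubstituted or trisubstituted alkene, or a cyclopropene; each holds 14 to 17 non-hydrogen atoms in all. Energies are electronic energies at ωB97M-V/def2-TZVP//B3LYP-D3(BJ)/def2-SVP in the gas phase; a barrier counts from the minimum at the reactant end of the path. The card's barriers: median 11.2 kcal/mol; eight in ten from 9.3 kcal/mol to 12.3 kcal/mol. On its own members, one left out at a time, the card's estimate errs by 1.3 kcal/mol on the mean and stays within two kcal/mol for 88% of them. The other members' median gives this reaction 10.9 kcal/mol. Calculated, this reaction's barrier is 13.3 kcal/mol. Of the card's barriers eight in ten fill a range, and this one lies over its upper end. At 2.4 kcal/mol too low, the estimate's miss is larger than the card's mean error of 1.3 kcal/mol. For the two breaking bonds the card keeps two counts: one of the shorter and one of the longer in each reaction; at the saddle point, the card has the shorter breaking bond (N6-C2 here) between 1.77 Å and 1.82 Å in eight of ten reactions and estimates 1.80 Å; calculated: 1.80 Å; the card has the longer breaking bond (C4-N5 here) between 1.81 Å and 1.86 Å in eight of ten reactions and estimates 1.83 Å; calculated: 1.83 Å.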